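`CC[N:1](/[CH:8]=[N:3]/c1cc(F)cc(F)c1)[C:6](C)=O`

Look at the two nitrogens as drawn, and ask what each one carries. N1 bears an ethyl group and an acetyl group, whose carbonyl carbon is C6. N3 bears a phenyl ring with two fluorines on it. Between them sits C8, which carries one hydrogen and is drawn double to N3. Here is the step: `CC[N:1](/[CH:8]=[N:3]/c1cc(F)cc(F)c1)[C:6](C)=O>>CC/[N:1]=[CH:8]/[N:3](c1cc(F)cc(F)c1)[C:6](C)=O`.

As drawn, from left to right, this step is a 1,3-shift of an acyl group between the two nitrogens of an amidine.

What has to change? C6-N3 forms and C6-N1 breaks. N1-C8 rises to a double bond, and C8-N3 drops to a single bond. The ethyl group stays on N1, and the ring stays on N3.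

Where do the structures come from? The saddle point and the minima on both sides were optimised at B3LYP-D3(BJ)/def2-SVP. Four other levels then come in as single points on those geometries. Three questions are open for you. How high is this saddle point at each level? How far does the number differ from level to level? And what becomes of the reaction energy?

Throughout, energies are given in electronic energy at B3LYP-D3(BJ)/def2-SVP in the gas phase and a barrier is counted from the reactant at its lowest located minimum, unless something else is named.

Take the shifts before the barriers. Which level do you start with? Start with the one that keeps the name of the functional and changes the basis set. In the calculation, with B3LYP-D3(BJ)/def2-SVP as the reference, B3LYP-D3(BJ)/6-31G(d)//B3LYP-D3(BJ)/def2-SVP moves the barrier, counted from the reactant at its lowest located minimum, by no more than 0.6 kcal/mol, in electronic energy in the gas phase: the two values count as about the same.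

Now a level with another name entirely. With B3LYP-D3(BJ)/def2-SVP as the reference, M06-2X/6-311+G(d,p)//B3LYP-D3(BJ)/def2-SVP gives a barrier, counted from the reactant at its lowest located minimum, that is 3.3 kcal/mol higher, in electronic energy in the gas phase.

Two levels remain, and their names begin alike. With B3LYP-D3(BJ)/def2-SVP as the reference, ωB97M-V/def2-TZVP//B3LYP-D3(BJ)/def2-SVP gives a barrier, counted from the reactant at its lowest located minimum, that is 1.9 kcal/mol higher, in electronic energy in the gas phase. For the second of the pair, with B3LYP-D3(BJ)/def2-SVP as the reference, ωB97X-D/def2-TZVP//B3LYP-D3(BJ)/def2-SVP gives a barrier, counted from the reactant at its lowest located minimum, that is 1.6 kcal/mol higher, in electronic energy in the gas phase.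

And the barriers themselves? Keep the same order of levels, with the geometry's own level at the head. With the saddle point and the minima on both sides kept as optimised at B3LYP-D3(BJ)/def2-SVP, the barrier in electronic energy above the reactant at its lowest located minimum in the gas phase comes to 39.0 kcal/mol at B3LYP-D3(BJ)/def2-SVP, 39.6 kcal/mol at B3LYP-D3(BJ)/6-31G(d), 42.3 kcal/mol at M06-2X/6-311+G(d,p), 40.9 kcal/mol at ωB97M-V/def2-TZVP and 40.6 kcal/mol at ωB97X-D/def2-TZVP.

Now the reaction energies, in that order again. The calculation gives a reaction energy of 7.0 kcal/mol between the reactant and the product, each at its lowest located minimum, in electronic energy at B3LYP-D3(BJ)/def2-SVP in the gas phase. Next comes a reaction energy of 6.6 kcal/mol between the reactant and the product, each at its lowest located minimum, in electronic energy at B3LYP-D3(BJ)/6-31G(d)//B3LYP-D3(BJ)/def2-SVP in the gas phase. Then you read a reaction energy of 6.7 kcal/mol between the reactant and the product, each at its lowest located minimum, in electronic energy at M06-2X/6-311+G(d,p)//B3LYP-D3(BJ)/def2-SVP in the gas phase. The pair with the names that begin alike remains, starting with a reaction energy of 5.7 kcal/mol between the reactant and the product, each at its lowest located minimum, in electronic energy at ωB97M-V/def2-TZVP//B3LYP-D3(BJ)/def2-SVP in the gas phase. Its partner gives a reaction energy of 6.2 kcal/mol between the reactant and the product, each at its lowest located minimum, in electronic energy at ωB97X-D/def2-TZVP//B3LYP-D3(BJ)/def2-SVP in the gas phase.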